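Start with what you can read off the drawing. The ring `C[c:6]1[n:2][n:3][cH:8][n:4][n:5]1` has a methyl group on C6 and a hydrogen on C8, and each of these carbons stands between two nitrogens: C6 between N2 and N5, C8 between N3 and N4. The alkyne `CS[C:9]#[CH:7]` has a methylthio group on C9 and a hydrogen on C7. The drawn product is `CS[C:9]1=[CH:7][C@H:8]2[N:3]=[N:2][C@:6]1(C)[N:5]=[N:4]2`. You can see that two bonds form, C6-C9 and C8-C7. In that product, N2-N3, N5-N4 and C9-C7 are all drawn as double bonds.

The step drawn here, read from left to right, is a Diels-Alder reaction of an azine with an alkyne.

What should you expect from these groups? The forecaster reasoned that the methylthio group on C9 would push electron density onto C7 and make it the nucleophilic end. It thought C8 would be the more electron-poor and the more accessible ring carbon. It expected C8-C7 to change before C6-C9 because C6-C9 would join two substituted carbons. It expected one stage through one transition state because it thought the imbalance would come from the substituents. The forecaster judged that the methylthio group would lower the barrier and that the methyl group on C6 would raise it. It pictured the transition state as central because it expected substantial progress in C8-C7 there.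

Now you can follow the path. For all that comes, the level is B3LYP-D3(BJ)/def2-SVP in the gas phase, the energies are given in electronic energy and a barrier is counted from the complex of the two partners, unless something else is named. The charges are IAO charges and the bond orders are of Wiberg's kind, in the IAO basis.

Keep your eye on C6-C9 and C8-C7: once 3% of the stretch of the path in which the bonds change lies behind, the electronic energy at B3LYP-D3(BJ)/def2-SVP in the gas phase has come to 11.3 kcal/mol above the complex of the two partners; C6-C9 measures 2.71 Å (bond order 0.05), C8-C7 measures 2.52 Å (0.07).

Does the path run in one stage or in two? The blind forecast that the path would run in one stage holds: the path runs in one stage.

Where does the transition state lie? The transition state comes at 40% of the stretch of the path in which the bonds change.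

How high is the climb to it? The calculation puts it at a barrier of 22.5 kcal/mol above the complex of the two partners, in electronic energy at ωB97M-V/def2-TZVP//B3LYP-D3(BJ)/def2-SVP in the gas phase. The path's own energies give a barrier of 19.9 kcal/mol above the complex of the two partners, in electronic energy at B3LYP-D3(BJ)/def2-SVP in the gas phase. The blind forecast of 15.0 kcal/mol for the barrier in electronic energy above the complex of the two partners at B3LYP-D3(BJ)/def2-SVP in the gas phase lies 4.9 kcal/mol under the calculated value.

Now the position of the transition state: the blind forecast that the transition state would be central does not hold: the two forming bonds have made 30% of their change in bond order at the transition state, on average: by that measure (under 40% early, over 60% late) it is early; where it lies on the way, in per cent of the stretch, is another measure.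

Do the two forming bonds change together or one after the other? C8-C7 has made half of its change by 50% of the stretch of the path in which the bonds change. In the same stretch, C6-C9 has made half of its change by 59% of that stretch. On the sequence, the blind forecast that C8-C7 would change before C6-C9 along the path has the numbers leaning its way: they put C8-C7 ahead, though not by enough on every measure for a firm call.

Return now to C6-C9 and C8-C7: once 49% of the stretch of the path in which the bonds change lies behind, the electronic energy at B3LYP-D3(BJ)/def2-SVP in the gas phase has come to 18.3 kcal/mol above the complex of the two partners; C6-C9 measures 2.26 Å (bond order 0.37), C8-C7 measures 1.97 Å (0.50).

From the point at 49% of that stretch the energy has 54.0 kcal/mol yet to fall to the minimum at the product end of the path. The calculation finds a -35.7 kcal/mol reaction energy between the minima at the two ends of the path, in electronic energy at B3LYP-D3(BJ)/def2-SVP in the gas phase.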